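Which groups sit at the reacting atoms of `COc1cccc(/[N:5]=[CH:9]/[CH:2]=[CH:8]\[O:6][C:4](C)=O)c1>>COc1cccc([N:5](/[CH:9]=[CH:2]\[CH:8]=[O:6])[C:4](C)=O)c1`? N5 is an imine nitrogen. It carries a benzene ring, with a methoxy group meta to N5 on that ring, and it is joined by a double bond to C9. C9 bears one hydrogen and is joined by a single bond to C2. C2 bears one hydrogen and is joined by a double bond to C8, which also bears one hydrogen. C8 bears O6, the enol oxygen of an ester, and O6 is bound to C4. C4 is the carbonyl carbon of an acetyl group: it bears a methyl group and a carbonyl oxygen.

As drawn, from left to right, this step is a 1,5-shift of an acyl group from oxygen to nitrogen.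

Which atoms does the acetyl group leave and join? It leaves O6 and joins N5, through C4: the N5-C4 bond forms and the O6-C4 bond breaks. C4 keeps its methyl group and its carbonyl oxygen in the same step.

What happens along the chain that links N5 to O6? C9-C2 rises to a double bond, and C8-O6 rises to a double bond. N5-C9 drops to a single bond, and C2-C8 drops to a single bond. Each of C9, C2 and C8 keeps its one hydrogen.

What is new in the product? N5 is now an amide nitrogen: it bears the benzene ring, the acetyl group and C9, all by single bonds. C8 and O6 are now an aldehyde group, and the new C9-C2 double bond stands between N5 and that aldehyde carbon.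

Electronic energies in the gas phase, barriers from the reactant at its lowest located minimum; both levels on geometries from B3LYP-D3(BJ)/def2-SVP.

Between B3LYP/def2-SVP and B3LYP-D3(BJ)/def2-SVP this step's barrier moves by -5.0 kcal/mol: from 17.0 kcal/mol to 12.0 kcal/mol.

Among the 64 steps of its class computed alike the median move is -1.8 kcal/mol; between -4.8 kcal/mol and -0.6 kcal/mol lie eight of ten: this step lies under the lower end of that span.

A next step of this class computed alike: its barrier at B3LYP/def2-SVP plus the class's median, give or take 3.0 kcal/mol, is what to expect at B3LYP-D3(BJ)/def2-SVP: it held in eight of ten or more of these steps.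

For this step the sum is 15.2 kcal/mol and the barrier at B3LYP-D3(BJ)/def2-SVP 12.0 kcal/mol: 3.2 kcal/mol apart, outside the allowance.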